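In `C=C(F)/[CH:6]=[CH:3]\[CH:2]=[CH:1]/[CH2:9]C(=O)OC>>C=C(F)[CH2:6]/[CH:3]=[CH:2]\[CH:1]=[CH:9]\C(=O)OC` the ester group sits on C9, which also carries H9, and C6 sits next to the carbon that bears fluorine and a methylene end. Between them run C1, C2 and C3, and the drawn double bonds of the reactant are C1-C2 and C3-C6.

As drawn, from left to right, this step is a [1,5]-sigmatropic hydrogen shift.

H9-C9 breaks and H9-C6 forms. C9-C1 rises to a double bond, C2-C3 rises to a double bond, C1-C2 drops to a single bond and C3-C6 drops to a single bond. The transition state is s-cis: the oxygen of the carbonyl group on C9 lies on the same side of its bond to C9 as the forming double bond C9-C1.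

From the structures one would expect H9-C9 to be weakened by its allylic position and by polarization from the ester carbonyl. That should put the barrier somewhat below that of an unsubstituted cis diene. The forecaster judged that the fluorinated vinyl group would not help much in the hydrogen transfer. The forecaster reasoned that the product would trade conjugation with the fluorinated alkene for conjugation of the diene with the ester carbonyl. It judged that the carbonyl conjugation would be worth a bit more. The step should then run mildly downhill, with the ester on a trans double bond.

Now for the energies: the level is ωB97M-V/def2-TZVP//B3LYP-D3(BJ)/def2-SVP in the gas phase and the energies are given in electronic energy, unless something else is named; a barrier is counted from the reactant at its lowest located minimum. The calculation arrives at a barrier of 36.9 kcal/mol in electronic energy above the reactant at its lowest located minimum at ωB97M-V/def2-TZVP//B3LYP-D3(BJ)/def2-SVP in the gas phase.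

The blind forecast of 31.0 kcal/mol for the barrier in electronic energy above the reactant at its lowest located minimum at ωB97M-V/def2-TZVP//B3LYP-D3(BJ)/def2-SVP in the gas phase was 5.9 kcal/mol too low.

The path has a starting point of its own, and from there the count comes to a barrier of 34.2 kcal/mol in electronic energy above the minimum at the reactant end of the path at ωB97M-V/def2-TZVP//B3LYP-D3(BJ)/def2-SVP in the gas phase.

Next, the choice of method: with the saddle point and the minima on both sides kept as optimised at B3LYP-D3(BJ)/def2-SVP, the barrier in electronic energy above the reactant at its lowest located minimum in the gas phase comes to 35.3 kcal/mol at B3LYP-D3(BJ)/def2-SVP, 36.4 kcal/mol at B3LYP-D3(BJ)/6-31G(d), 37.2 kcal/mol at M06-2X/6-311+G(d,p), 33.3 kcal/mol at PBE0-D3(BJ)/def2-TZVP and 36.9 kcal/mol at ωB97M-V/def2-TZVP. Taking the shifts in turn, set against B3LYP-D3(BJ)/def2-SVP, B3LYP-D3(BJ)/6-31G(d)//B3LYP-D3(BJ)/def2-SVP raises the barrier, counted from the reactant at its lowest located minimum, by 1.1 kcal/mol, both in electronic energy in the gas phase. Likewise, set against B3LYP-D3(BJ)/def2-SVP, M06-2X/6-311+G(d,p)//B3LYP-D3(BJ)/def2-SVP raises the barrier, counted from the reactant at its lowest located minimum, by 1.9 kcal/mol, both in electronic energy in the gas phase. In the opposite direction, set against B3LYP-D3(BJ)/def2-SVP, PBE0-D3(BJ)/def2-TZVP//B3LYP-D3(BJ)/def2-SVP lowers the barrier, counted from the reactant at its lowest located minimum, by 2.0 kcal/mol, both in electronic energy in the gas phase.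

Solvent models come last. Going from the gas phase to a conductor-like polarizable continuum model of acetonitrile at B3LYP-D3(BJ)/def2-SVP, in electronic energy, moves the barrier, counted from the reactant at its lowest located minimum, by 0.0 kcal/mol, which counts as about the same, and going from the gas phase to the SMD (solvation model based on density) continuum model of acetonitrile at B3LYP-D3(BJ)/def2-SVP, in electronic energy, moves the barrier, counted from the reactant at its lowest located minimum, by 0.2 kcal/mol, which counts as about the same. Going from the gas phase to a conductor-like polarizable continuum model of toluene at B3LYP-D3(BJ)/def2-SVP, in electronic energy, moves the barrier, counted from the reactant at its lowest located minimum, by 0.0 kcal/mol, which counts as about the same, and going from the gas phase to the SMD (solvation model based on density) continuum model of toluene at B3LYP-D3(BJ)/def2-SVP, in electronic energy, moves the barrier, counted from the reactant at its lowest located minimum, by 0.2 kcal/mol, which counts as about the same.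

That leaves where the step leads. The path ends with a reaction energy of -2.9 kcal/mol in electronic energy between the minima at the two ends of the path at ωB97M-V/def2-TZVP//B3LYP-D3(BJ)/def2-SVP in the gas phase. The geometry's own method gives a reaction energy of -2.3 kcal/mol in electronic energy between the minima at the two ends of the path at B3LYP-D3(BJ)/def2-SVP in the gas phase. The step also shows a reaction energy of -2.0 kcal/mol in electronic energy between the separate, relaxed molecules of the two sides at ωB97M-V/def2-TZVP//B3LYP-D3(BJ)/def2-SVP in the gas phase.

The blind forecast of -4.0 kcal/mol for the reaction energy in electronic energy between the separate, relaxed molecules of the two sides at ωB97M-V/def2-TZVP//B3LYP-D3(BJ)/def2-SVP in the gas phase was 2.0 kcal/mol too low, which counts as a hit.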